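`C/[N+:2]([CH2-:3])=[CH:9]\[C:6](C)=[O:10].C[C:5]#[C:7]c1ncco1`

I need two new bonds, C9-C5 and C3-C7, and this is the step that has to make them: `C/[N+:2]([CH2-:3])=[CH:9]\[C:6](C)=[O:10].C[C:5]#[C:7]c1ncco1>>C[N:2]1[CH2:3][C:7](c2ncco2)=[C:5](C)[C@H:9]1[C:6](C)=[O:10]`. The step drawn here, read from left to right, is a 1,3-dipolar cycloaddition of an azomethine ylide to an alkyne.

I take the two partners apart. One partner is `C/[N+:2]([CH2-:3])=[CH:9]\[C:6](C)=[O:10]`. N2 carries a methyl group and the formal positive charge. C3 is a methylene end on N2 and carries the formal negative charge. C9 is double-bonded to N2, holds one hydrogen and carries the acetyl group, with C6 as its carbonyl carbon and O10 as its oxygen. The other partner is `C[C:5]#[C:7]c1ncco1`. C5 and C7 are the two alkyne carbons. C5 carries a methyl group. C7 carries a ring with one nitrogen and one oxygen in it.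

Now I read the product, `C[N:2]1[CH2:3][C:7](c2ncco2)=[C:5](C)[C@H:9]1[C:6](C)=[O:10]`. C3 is joined to C7. C9 is joined to C5. So a ring closes, and it runs through N2, C3, C7, C5 and C9. C3 and C9 come from one partner, C5 and C7 from the other. N2-C9 is double in the ylide and single in the product, and C5-C7 is triple in the alkyne and double in the product. No bond has to break outright, since C5 and C7 stay joined. Both formal charges are gone. N2 now has three carbon neighbours: its methyl group, C3 and C9. C3 is a methylene between N2 and C7. C9 has become a stereocentre and keeps the acetyl group. C5 keeps its methyl group, and C7 keeps its ring.

That settles the drawing. Now I follow the path.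

What follows is electronic energy at B3LYP-D3(BJ)/def2-SVP in the gas phase, with each barrier counted from the complex of the two partners, wherever nothing else is named. Bond orders are Wiberg bond orders in the IAO basis. The path runs in one stage.

I look at the atom pairs C9 with C5 and C3 with C7. 1% of the way along the stretch of the path in which the bonds change, the electronic energy at B3LYP-D3(BJ)/def2-SVP in the gas phase lies 6.8 kcal/mol above the complex of the two partners; C9-C5 measures 2.89 Å (bond order 0.05), C3-C7 measures 2.77 Å (0.05).

How high is the saddle point? The climb comes out as a barrier of 10.3 kcal/mol at B3LYP-D3(BJ)/def2-SVP in the gas phase, in electronic energy, above the complex of the two partners, and beside it stands a barrier of 10.3 kcal/mol at ωB97M-V/def2-TZVP//B3LYP-D3(BJ)/def2-SVP in the gas phase, in electronic energy, above the complex of the two partners.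

Where does the transition state lie? The transition state lies at 35% of the stretch of the path in which the bonds change.

How far have the bond changes come there? Judged by how far the bond changes have come at the transition state, 23% on average (under 40% early, over 60% late), the transition state is early; the per cent of the stretch says where it lies on the way, which is another measure.

At that point I read C9-C5 and C3-C7 once more. 35% of the way along the stretch of the path in which the bonds change, the electronic energy at B3LYP-D3(BJ)/def2-SVP in the gas phase lies 10.3 kcal/mol above the complex of the two partners; C9-C5 measures 2.54 Å (bond order 0.20), C3-C7 measures 2.30 Å (0.25).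

From the point at 35% of that stretch the energy has 65.8 kcal/mol yet to fall to the minimum at the product end of the path. The step has a -55.5 kcal/mol reaction energy at B3LYP-D3(BJ)/def2-SVP in the gas phase, in electronic energy, between the minima at the two ends of the path.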